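What could the forecaster see, and what not? It had the structures, the bonds that change, the level and the medium: `C/[C:2](=[CH:7]/[C:4](C(F)(F)F)=[O:5])[O:3][C:9](=O)c1ccc(Br)cc1>>C[C:2](/[CH:7]=[C:4](/C(F)(F)F)[O:5][C:9](=O)c1ccc(Br)cc1)=[O:3]`. It had no energy, no length and no bond order from the calculation. The drawing has to carry the rest, so it pays to read it slowly.

On the left, C9, the carbonyl carbon of the bromobenzoyl group, is bound to O3, and O3 is bound to C2, which carries the methyl group. C2 is double-bonded to C7, C7 is joined to C4, and C4 bears the trifluoromethyl group and the carbonyl oxygen O5. On the right, C9 is bound to O5, O3 is a carbonyl oxygen on C2, and the carbon-carbon double bond lies between C7 and C4. O5-C9 forms and O3-C9 breaks.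

The step drawn here, read from left to right, is a 1,5-shift of an acyl group between the two oxygens of an enol ester of a 1,3-dicarbonyl compound.

What can be argued from this alone? The forecaster reasoned that O5 would attack C9 through a cyclic arrangement. It pictured C9 as a tetrahedral-like centre with partial bonds of similar strength to both oxygens. The forecaster argued that the trifluoromethyl group would make O5 a poor nucleophile, and that this would raise the barrier. The forecaster inferred its barrier from that weak nucleophile and from the two partial bonds at C9. It assumed the reaction would be close to thermoneutral. The transition state should then sit near the middle of the path. O3-C9 was expected to be slightly shorter than O5-C9 at that point.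

Each of these claims needs its own number, and a number needs a convention. Here barriers are counted from the reactant at its lowest located minimum; unless something else is named they are given in electronic energy, in the gas phase, at ωB97M-V/def2-TZVP//B3LYP-D3(BJ)/def2-SVP.

The first thing to settle is the balance between the two sides of the step. The calculation has a reaction energy in electronic energy between the separate, relaxed molecules of the two sides at ωB97M-V/def2-TZVP//B3LYP-D3(BJ)/def2-SVP in the gas phase that comes to 0.0 kcal/mol.

How high is the pass between them? The climb comes out as an 18.0 kcal/mol barrier in electronic energy above the reactant at its lowest located minimum at ωB97M-V/def2-TZVP//B3LYP-D3(BJ)/def2-SVP in the gas phase. The blind forecast of 30.0 kcal/mol for the barrier in electronic energy above the reactant at its lowest located minimum at ωB97M-V/def2-TZVP//B3LYP-D3(BJ)/def2-SVP in the gas phase was 12.0 kcal/mol too high.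

What kind of point stands at the top? The optimised structure has a single imaginary frequency of 383i cm-1, and the path runs in one stage.

Next, the distances at C9 have to be checked one by one. The ester contact starts from O3-C9 at 1.39 Å at the reactant end of the path, and the structure at the top has O3-C9 at 1.79 Å at the transition state. The forecast of 1.95 Å for O3-C9 was 0.16 Å too long.

The incoming oxygen needs the same check, taken from the far side of the path. The product has O5-C9 at 1.40 Å at the product end of the path, and the structure at the top has O5-C9 at 1.79 Å at the transition state. The forecast of 2.00 Å for O5-C9 was 0.21 Å too long. Set side by side, O5-C9 at the transition state, 1.79 Å, and O3-C9, 1.79 Å, are about the same.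

Distances alone leave open how much bonding is present, and that needs another measure. For what follows, bond orders are Wiberg bond orders in the IAO basis and charges are IAO charges, at B3LYP-D3(BJ)/def2-SVP. The transition state carries O5-C9 with a bond order of 0.43 at the transition state and O3-C9 with a bond order of 0.44.

What about the atoms of the backbone between the two oxygens? The same structure has C2-O3 with a bond order of 1.45 and C7-C2 with a bond order of 1.29. Around C4 it has C4-C7 with a bond order of 1.41 and O5-C4 with a bond order of 1.41.

Does the charge on the departing oxygen and on the migrating carbon shift on the way up? The reactant end has O3 with a charge of -0.33 e at the reactant end of the path and C9 with a charge of 0.52 e. The transition state has O3 with a charge of -0.38 e at the transition state and C9 with a charge of 0.54 e.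

One question remains, which is where on the path this structure lies. For the incoming oxygen, O5-C9 has made 45% of its change in bond order. For the departing one, O3-C9 has made 55% of its change in bond order. Across the pair, the two forming and breaking bonds have made 50% of their change in bond order on average. The blind forecast that the transition state would be central holds: the saddle point is central.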